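What sits around the reacting atoms in `COC[CH2:6][CH2:3][S@@+:8](C)[CH2-:9]>>C[S:8][CH3:9].COC[CH:6]=[CH2:3]`: S8 bears a positive charge and three carbons, namely a methyl group, the methylene C9 with its negative charge, and C3. C3 is a methylene joined to C6, and C6 carries H6, one further hydrogen and the methoxymethyl group. As drawn, from left to right, this step is an alpha',beta elimination of a free sulfonium ylide over five centres, the ylide carbon taking the beta hydrogen, giving an alkene and a sulfide. The reactant `[CH2-:9][S@+:8](C)[CH2:3][CH2:6]COC` is neutral overall, with its two formal charges on the neighbouring atoms S8 and C9. H6-C9 forms, H6-C6 breaks and C3-S8 breaks. C6-C3 rises to a double bond. C9 now bears three hydrogens and S8 is uncharged in dimethyl sulfide, `CSC`. C3 and C6 are the alkene carbons of `C=CCOC`, an allyl methyl ether. The geometries come from B3LYP-D3(BJ)/def2-SVP; the barriers, electronic energies in the gas phase, count from the reactant at its lowest located minimum. This step's barrier reads 14.7 kcal/mol at M06-2X/def2-TZVP and 15.7 kcal/mol at ωB97M-V/def2-TZVP, a move by +1.0 kcal/mol. Computed alike, 62 steps of its class show a median move of +1.0 kcal/mol; eight of ten of those steps lie between +0.7 kcal/mol and +1.2 kcal/mol: this step lies inside that span. Take the barrier at M06-2X/def2-TZVP of a next step computed alike and add the median of its class; the barrier at ωB97M-V/def2-TZVP should lie within 0.3 kcal/mol of that: no fewer than eight of ten counted steps lay within the allowance. This step's own barriers, 14.7 kcal/mol at M06-2X/def2-TZVP and 15.7 kcal/mol at ωB97M-V/def2-TZVP, differ by 1.0 kcal/mol; adding the median gives 15.7 kcal/mol and leaves 0.0 kcal/mol: within the allowance. This step is one of the 62 steps counted.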